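The forecaster could see the structures, the bonds that change, the level and the medium, and it could see no number of the calculation. The drawing in front of it is `C[C:2](=[O:8])[O:7][C@@H:6](C=O)[CH2:9]C(F)(F)F>>C[C:2]([OH:8])=[O:7].O=C/[CH:6]=[CH:9]/C(F)(F)F`. The step drawn here, read from left to right, is an ester pyrolysis (syn elimination of an acid from a carboxylic or carbonic ester).

Reading that drawing as a chemist reads any drawing, start at the ester. C2 carries a methyl group and two oxygens, the carbonyl oxygen O8 and the ester oxygen O7. O7 is joined to C6, and C6 also bears the aldehyde group and one hydrogen. Next door stands C9, which holds H9 and the trifluoromethyl group. The reacting atoms C2, O8, H9, C9, C6 and O7 make up a ring of six atoms.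

The drawing also says what has to happen. H9-C9 breaks, C6-O7 breaks and H9-O8 forms. C9-C6 rises to a double bond, O7-C2 gains double-bond character and C2-O8 drops to a single bond. The products are acetic acid and an unsaturated aldehyde. As drawn, that aldehyde has its carbonyl group and its trifluoromethyl group on opposite sides of the new double bond. C6 is a stereocentre in the reactant and stops being one in the product.

The forecaster reasoned that the trifluoromethyl group on C9 would make H9 acidic and help it move toward O8. It thought that the aldehyde group on C6 would resist positive character at C6 as C6-O7 stretches, and that conjugation with the forming double bond would partly offset that penalty. The forecaster concluded that the transition state would be central overall. The forecaster pictured H9 roughly midway between C9 and O8, with H9-C9 clearly stretched and H9-O8 clearly forming but not yet short. The forecaster argued that the acidifying trifluoromethyl group and the conjugating aldehyde group should bring the barrier down from that of a plain secondary acetate.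

Now to the optimised structures, and to the question of where the moving hydrogen stands at the top of the path. On its carbon side the path starts with H9-C9 measuring 1.10 Å at the reactant end of the path and comes to H9-C9 measuring 1.37 Å at the transition state. The forecast of 1.35 Å for H9-C9 proved 0.02 Å too short, which counts as a hit. Its oxygen side has H9-O8 measuring 0.99 Å at the product end of the path, against H9-O8 measuring 1.24 Å at the transition state. The forecast of 1.25 Å for H9-O8 proved 0.01 Å too long, which counts as a hit.

What about the bond to the leaving oxygen? The structures have C6-O7 measuring 1.43 Å at the reactant end of the path, against C6-O7 measuring 1.92 Å at the transition state.

Lengths alone give no common scale for bonds of different kinds, so the next question is how far each bond has come. For that, the bond orders are of Wiberg's kind, in the IAO basis and the charges are IAO charges, at B3LYP-D3(BJ)/def2-SVP. The three bonds of the ring that form or break stand at an H9-O8 bond order of 0.42 at the transition state, an H9-C9 bond order of 0.41 and a C6-O7 bond order of 0.42. H9-O8 has made 55% of its change in bond order, and H9-C9 has made 56% of its change in bond order. C6-O7 has made 54% of its change in bond order. At the transition state, H9-C9 and H9-O8 are about equally far along, and H9-C9 and C6-O7 are about equally far along at the transition state. The three forming and breaking bonds have made 55% of their change in bond order on average at the transition state, with a synchronicity of 0.99 at the transition state. The blind forecast that the transition state would be central holds: this is a central transition state. The path runs in one stage.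

The remaining ring bonds tell the same moment from the ester's side. The ester carbon has an O7-C2 bond order of 1.41 at the transition state and a C2-O8 bond order of 1.43. The new double bond stands at a C9-C6 bond order of 1.31.

The shape at the transition state is s-cis: the oxygen of the aldehyde group on C6 lies on the same side of its bond to C6 as the forming double bond C9-C6. Across that forming bond the structure has an angle H9-C9-C6-O7 of -12° at the transition state.

What remains is the cost of the step. Here, unless something else is named, an energy here is an electronic energy at ωB97M-V/def2-TZVP on geometries from B3LYP-D3(BJ)/def2-SVP in the gas phase and a barrier is counted from the minimum at the reactant end of the path. Over the whole step the calculation has an 11.9 kcal/mol reaction energy at ωB97M-V/def2-TZVP//B3LYP-D3(BJ)/def2-SVP in the gas phase, in electronic energy, between the minima at the two ends of the path. The climb to the transition state comes out as a barrier of 50.9 kcal/mol at ωB97M-V/def2-TZVP//B3LYP-D3(BJ)/def2-SVP in the gas phase, in electronic energy, above the minimum at the reactant end of the path. The blind forecast of 44.0 kcal/mol for the barrier in electronic energy above the minimum at the reactant end of the path at ωB97M-V/def2-TZVP//B3LYP-D3(BJ)/def2-SVP in the gas phase proved 6.9 kcal/mol too low.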